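What does this step do to its bonds, and how does it stand within its class? In `C[Si](C)(C)C[N+:5]([CH-:3][C:2](C)=[CH2:9])=[CH2:4]>>C[Si](C)(C)C[N:5]1[CH:3]=[C:2](C)[CH2:9][CH2:4]1`, the reactant carries a trimethylsilylmethyl group on N5, a methyl group on C2, one hydrogen on C3, and two hydrogens on each of the end carbons C4 and C9. As drawn, from left to right, this step is a 1,5-electrocyclisation of a C-vinyl azomethine ylide. The reactant `[CH2:9]=[C:2](C)[CH-:3][N+:5](=[CH2:4])C[Si](C)(C)C` is an open chain built around N5. N5 is drawn with a positive charge and a double bond to C4, and C3 is drawn with a negative charge and single bonds to N5 and C2. C2 carries a double bond to C9. The two formal charges cancel. The product `C[C:2]1=[CH:3][N:5](C[Si](C)(C)C)[CH2:4][CH2:9]1` is a five-membered ring of N5, C3, C2, C9 and C4, with nitrogen as its one heteroatom and no formal charges. The new bond C4-C9 forms and closes this ring, and no bond between the labelled atoms breaks. N5-C4 drops to a single bond. C2-C9 drops to a single bond. C3-C2 rises to a double bond. In the product, C4 and C9 are ring methylene carbons, and C2 bears the methyl group at the far end of that double bond from N5. The geometries come from B3LYP-D3(BJ)/def2-SVP and stay the same at both levels; reaction energies are differences between the reactant and the product, each at its lowest located minimum; the comparison is of electronic energies in the gas phase. At B3LYP-D3(BJ)/def2-SVP this step's reaction energy is -35.3 kcal/mol; at ωB97M-V/def2-TZVP it is -41.4 kcal/mol: the reaction energy shifts by -6.1 kcal/mol. Within the class, over 124 counted steps, the same change of level shifts the reaction energy by -6.4 kcal/mol in the median, by -8.1 kcal/mol to -3.9 kcal/mol in eight of ten; this step, one of those counted, lies inside that span. For a further step of this class, its reaction energy at B3LYP-D3(BJ)/def2-SVP less 6.4 kcal/mol stands for the one at ωB97M-V/def2-TZVP, allowing 2.5 kcal/mol (how far the span above reaches from its median); it is the shift's spread that the margin measures: how near either level comes to the true value is another matter. Worked on this step, -35.3 kcal/mol less 6.4 kcal/mol makes -41.7 kcal/mol, where ωB97M-V/def2-TZVP gives -41.4 kcal/mol; the difference, 0.3 kcal/mol, is inside the margin.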